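Two methyl ester groups sit next to the reacting atoms in `COC(=O)C[S:4][O:1][CH2:6][C:8]#[C:2]C(=O)OC>>COC(=O)C[S@:4]([C:2](C(=O)OC)=[C:8]=[CH2:6])=[O:1]`. As drawn, from left to right, this step is a [2,3]-sigmatropic rearrangement of a propargylic sulfenate to an allenyl sulfoxide.

The reactant `COC(=O)[C:2]#[C:8][CH2:6][O:1][S:4]CC(=O)OC` is an open chain. Read along it, it runs from a methyl ester through a methylene group to S4, then O1, then the methylene carbon C6, then the alkyne carbons C8 and C2, and ends in the second methyl ester. S4 has two single bonds, one to O1 and one to the methylene carbon of the ester arm. O1 is bonded to S4 and C6. C6 bears two hydrogens besides O1 and C8. C8 carries nothing beyond its two chain neighbours, C6 and C2. C2 carries an ester group directly. The first ester group therefore stands one carbon away from S4, and the second stands on the alkyne itself.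

Two bonds change outright: C2-S4 forms and C6-O1 breaks. The link C8-C6 rises to a double bond, O1-S4 rises to a double bond, and the triple bond C2-C8 becomes a double bond. S4, O1, C6, C8 and C2 are the reacting atoms, and at the saddle point they form a ring of five atoms.

In the product `[CH2:6]=[C:8]=[C:2](C(=O)OC)[S@:4](=[O:1])CC(=O)OC`, S4 is a sulfoxide sulfur, drawn with one configuration, and it bears the doubly bonded O1, the ester arm and C2. C2 keeps its ester group and is the substituted end of an allene, with C6 as its methylene end.

Both barriers are electronic energies in the gas phase, counted from the reactant at its lowest located minimum, on geometries from B3LYP-D3(BJ)/def2-SVP. The barrier of this step: 16.8 kcal/mol at M06-2X/def2-TZVP; 14.2 kcal/mol at ωB97M-V/def2-TZVP; the move, -2.6 kcal/mol. For that change the class's median is -1.8 kcal/mol over 65 steps computed alike; eight of ten lie between -2.5 kcal/mol and -1.5 kcal/mol; this step lies under the lower end of that span. For a next step of this class computed alike: add the class's median to the barrier at M06-2X/def2-TZVP and allow for 0.7 kcal/mol: in eight of ten or more of these steps the sum lay that near the barrier at ωB97M-V/def2-TZVP. For this step the sum is 15.0 kcal/mol and the barrier at ωB97M-V/def2-TZVP 14.2 kcal/mol: 0.8 kcal/mol apart, outside the allowance; without the median added the miss is 2.6 kcal/mol; this step is itself among the 65 steps counted.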